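The question is which bonds this step makes and breaks, between which atoms, and what stands at the reacting atoms. The reaction as drawn, with its reacting atoms labelled, is `O=[N+]([O-])c1ccc([C:4]2([C:1](=O)[N:5]=[N+:8]=[N-:6])CCC2)cc1>>[N:6]#[N:8].O=[N+]([O-])c1ccc([C:4]2([N:5]=[C:1]=O)CCC2)cc1`. As drawn, from left to right, this step is a Curtius rearrangement.

C4 bears a para-nitrophenyl group, the carbonyl carbon C1 and two methylene carbons of a ring, and it carries no hydrogen. That ring is a cyclobutane, with four carbon atoms in all. C1 bears a doubly bonded oxygen and N5. N5 opens a chain of three nitrogen atoms, N5, N8 and N6, with a positive formal charge on N8 and a negative one on N6. The single reactant, `[N-]=[N+]=NC(=O)C1(c2ccc([N+](=O)[O-])cc2)CCC1`, is an acyl azide.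

Two molecules stand on the product side. One is dinitrogen, `[N:6]#[N:8]`, made up of N6 and N8. The other is the isocyanate `O=[C:1]=[N:5][C:4]1(c2ccc([N+](=O)[O-])cc2)CCC1`, in which N5 stands between C4 and C1, and C1 has N5 and the oxygen as its two neighbours.

One bond on the product side is new: C4-N5 forms. Two bonds are gone: C4-C1 breaks, and N5-N8 breaks. C1-N5, drawn single in the reactant, rises to a double bond. N8-N6, drawn double in the reactant, is the triple bond of dinitrogen. N5 has two neighbours on each side: C1 and N8 in the reactant, C1 and C4 in the isocyanate. The formal charges on N8 and N6 are absent from the product side.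

The energies are electronic, in the gas phase; a reaction energy is the difference between the separate, relaxed molecules of the two sides; the two levels differ in how the energy is computed, not in the structures: the geometries are those of B3LYP-D3(BJ)/def2-SVP. This step's reaction energy reads -46.9 kcal/mol at B3LYP/def2-SVP and -43.1 kcal/mol at B3LYP-D3(BJ)/def2-SVP; the shift is +3.8 kcal/mol. For this class (224 counted steps), the shift has its median at +3.2 kcal/mol; +2.4 kcal/mol to +3.8 kcal/mol holds eight of ten; this step is among those counted and lies at the upper end of that span. Given a further step of the class, the reaction energy at B3LYP-D3(BJ)/def2-SVP is estimated as the one at B3LYP/def2-SVP plus 3.2 kcal/mol, with a margin of 0.8 kcal/mol (how far that span reaches from its median); what the margin covers is the shift's spread among the counted steps, not the error of either level. On this step: -46.9 kcal/mol plus 3.2 kcal/mol gives -43.7 kcal/mol; the calculation at B3LYP-D3(BJ)/def2-SVP has -43.1 kcal/mol, a gap of 0.6 kcal/mol, inside the margin. On the same geometries the more reliable ωB97M-V/def2-TZVP gives this step a reaction energy of -52.8 kcal/mol.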